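`CC(=O)N[C@H]1C[C@@H:1]2[N:8]=[N:2][C@@:7]1(C)[N:5]=[N:9]2`

A methyl group sits on C7 and a single hydrogen on C1 in the step `CC(=O)N[C@H]1C[C@@H:1]2[N:8]=[N:2][C@@:7]1(C)[N:5]=[N:9]2>>CC(=O)N[C@H]1C[CH:1]=[N:8][N:2]=[C:7]1C.[N:9]#[N:5]`. The step drawn here, read from left to right, is a retro-Diels-Alder loss of dinitrogen from the bicyclic adduct of an azine and an alkene. In the reactant `CC(=O)N[C@H]1C[C@H:1]2[N:9]=[N:5][C@:7]1(C)[N:2]=[N:8]2`, C1 and C7 are the bridgeheads of a bicycle with three two-atom bridges, and any two of these bridges make, with C1 and C7, a six-membered ring. Two bridges are nitrogen pairs, N8 with N2 and N5 with N9, each pair joined by a double bond. The third bridge is all carbon: a methylene group on C1 and, on C7, a ring carbon that bears a hydrogen and an acetamido group. C7-N5 breaks and N9-C1 breaks. N5-N9 rises to a triple bond, and N5 and N9 leave as dinitrogen, `N#N`. C7-N2 and C1-N8 each rise to a double bond, and N8-N2 drops to a single bond. The monocyclic product `CC(=O)N[C@H]1C[CH:1]=[N:8][N:2]=[C:7]1C` has a six-membered ring with two carbon-nitrogen double bonds; C1 now bears a hydrogen on a doubly bonded carbon, and C7 bears a methyl group on another. Gas phase, electronic energies, barriers from the reactant at its lowest located minimum; the geometries come from B3LYP-D3(BJ)/def2-SVP. +0.2 kcal/mol: by so much this step's barrier moves from B3LYP/def2-SVP, 9.3 kcal/mol, to B3LYP-D3(BJ)/def2-SVP, 9.5 kcal/mol. Of its class 376 steps are computed alike: for them that move has a median of +0.3 kcal/mol, and eight of ten lie between +0.1 kcal/mol and +0.6 kcal/mol: this step lies inside that span. Between B3LYP/def2-SVP and B3LYP-D3(BJ)/def2-SVP the class's median move is small, +0.3 kcal/mol: on a next step of this class computed alike it is the allowance that counts: 0.3 kcal/mol around the barrier at B3LYP/def2-SVP with the median added, as in eight of ten or more of these steps. On this step itself the barrier at B3LYP/def2-SVP lies 0.2 kcal/mol from the one at B3LYP-D3(BJ)/def2-SVP; the median added brings it to 9.6 kcal/mol, 0.1 kcal/mol away: within the allowance. This step is itself among the 376 steps counted.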